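Notes to self on what "the barrier" means for one cycloaddition step. Start with the drawings. The diene is `Cl[C:1]1=[CH:6]CC[CH:9]=[CH:7]1`: a six-membered ring in which C6, C1, C7 and C9 carry the two double bonds, with chlorine on C1, next to the terminus C6. The partner is `COC(=O)[CH:5]=[CH2:3]`: C5 carries the methyl ester group, C3 is the bare methylene end. The product `COC(=O)[C@H:5]1[C@H:9]2CC[C@H:6]([C:1](Cl)=[CH:7]2)[CH2:3]1` is bicyclic. C6-C3 forms and C9-C5 forms. C6-C1, C7-C9 and C3-C5 each drop to a single bond, and C1-C7 rises to a double bond. At the saddle point the reacting atoms make a ring of six, exo, with the acrylate s-cis.

Before any energy, the outside view. The forecaster reasoned that the ring locks the diene in its reactive shape, which should help the barrier. It thought that this cyclic diene should react less readily than one in a smaller ring, since its termini were pictured as further apart. The ester group was expected to bring the barrier down through its electronic pairing with the diene. For the reaction energy the forecaster argued that trading two pi bonds for two sigma bonds should release plenty of energy, and it expected some eclipsing in the bicyclic product to take a bit back.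

Convention for everything below: barriers are counted from the separated molecules; unless something else is named they are given in electronic energy, in the gas phase, at ωB97M-V/def2-TZVP//B3LYP-D3(BJ)/def2-SVP. For this saddle point the calculation gives a 16.7 kcal/mol barrier in electronic energy above the separated molecules at ωB97M-V/def2-TZVP//B3LYP-D3(BJ)/def2-SVP in the gas phase. On that number, the blind forecast of 21.0 kcal/mol for the barrier in electronic energy above the separated molecules at ωB97M-V/def2-TZVP//B3LYP-D3(BJ)/def2-SVP in the gas phase came out 4.3 kcal/mol too high. The other side of the step has a reaction energy in electronic energy between the separate, relaxed molecules of the two sides at ωB97M-V/def2-TZVP//B3LYP-D3(BJ)/def2-SVP in the gas phase that comes to -40.1 kcal/mol. The blind forecast of -38.0 kcal/mol for the reaction energy in electronic energy between the separate, relaxed molecules of the two sides at ωB97M-V/def2-TZVP//B3LYP-D3(BJ)/def2-SVP in the gas phase came out 2.1 kcal/mol too high.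

Now the kinds of energy, same saddle point throughout. Zero-point energy is the vibrational energy a molecule keeps even in its lowest vibrational state. Including it, I get an 18.5 kcal/mol barrier in electronic energy with zero-point energy above the separated molecules at ωB97M-V/def2-TZVP//B3LYP-D3(BJ)/def2-SVP in the gas phase. The next kind is a 17.9 kcal/mol barrier in enthalpy above the separated molecules at ωB97M-V/def2-TZVP//B3LYP-D3(BJ)/def2-SVP in the gas phase. Then comes a 31.8 kcal/mol barrier in free energy (harmonic, 1 atm) above the separated molecules at ωB97M-V/def2-TZVP//B3LYP-D3(BJ)/def2-SVP in the gas phase. With the low modes treated differently it is a 32.5 kcal/mol barrier in free energy (low modes after Grimme, 1 atm) above the separated molecules at ωB97M-V/def2-TZVP//B3LYP-D3(BJ)/def2-SVP in the gas phase. Changing the standard state leaves a 30.6 kcal/mol barrier in free energy (low modes after Grimme, 1 M) above the separated molecules at ωB97M-V/def2-TZVP//B3LYP-D3(BJ)/def2-SVP in the gas phase.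

Next, the level of theory: keeping the structures of the saddle point and of the minima on both sides as B3LYP-D3(BJ)/def2-SVP gave them, the barrier in electronic energy above the separated molecules in the gas phase is 8.9 kcal/mol at B3LYP-D3(BJ)/def2-SVP, 13.9 kcal/mol at M06-2X/6-311+G(d,p), 7.3 kcal/mol at PBE0-D3(BJ)/def2-SVP, 17.8 kcal/mol at ωB97X-D/def2-TZVP and 16.7 kcal/mol at ωB97M-V/def2-TZVP. Against the geometry's own level, going from B3LYP-D3(BJ)/def2-SVP to ωB97X-D/def2-TZVP//B3LYP-D3(BJ)/def2-SVP, in electronic energy in the gas phase, raises the barrier, counted from the separated molecules, by 9.0 kcal/mol. In the other direction, going from B3LYP-D3(BJ)/def2-SVP to PBE0-D3(BJ)/def2-SVP//B3LYP-D3(BJ)/def2-SVP, in electronic energy in the gas phase, lowers the barrier, counted from the separated molecules, by 1.5 kcal/mol.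

Finally the medium. For toluene, going from the gas phase to the SMD (solvation model based on density) continuum model of toluene at B3LYP-D3(BJ)/def2-SVP, in electronic energy, raises the barrier, counted from the separated molecules, by 1.4 kcal/mol. For acetonitrile, going from the gas phase to the SMD (solvation model based on density) continuum model of acetonitrile at B3LYP-D3(BJ)/def2-SVP, in electronic energy, raises the barrier, counted from the separated molecules, by 1.4 kcal/mol.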